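Which bonds between the labelled atoms have to be made, and which have to give up order, in `CC(=O)/[CH:8]=[N+:3](/C)[CH2-:2].FC(F)(F)[CH:7]=[CH2:1]>>CC(=O)[C@H:8]1[N:3](C)[CH2:2][C@@H:7](C(F)(F)F)[CH2:1]1`? The step drawn here, read from left to right, is a 1,3-dipolar cycloaddition of an azomethine ylide to an alkene. Two bonds form: C8-C1 and C2-C7. C1-C7 and N3-C8 drop to single bonds.

Now read each molecule as drawn. What is `[CH2-:2]/[N+:3](C)=[CH:8]\C(C)=O`? It is the azomethine ylide, and its reacting chain runs C2, N3, C8, with the nitrogen in the middle. C2 is a methylene end with two hydrogens and the formal minus charge. N3 carries the formal plus charge and a methyl group, and it is drawn with a double bond to C8. C8 bears one hydrogen and an acetyl group, attached through the carbonyl carbon.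

And `[CH2:1]=[CH:7]C(F)(F)F`? It is the alkene. C1 is its methylene end, with two hydrogens. C7 bears one hydrogen and the trifluoromethyl group.

Which end meets which? You can read that from the labels: C1, the end with two hydrogens, joins the carbon with the acetyl group, C8. C7, the carbon with the trifluoromethyl group, joins the methylene end of the ylide, C2.

What is new in `CC(=O)[C@@H:8]1[CH2:1][C@H:7](C(F)(F)F)[CH2:2][N:3]1C`? It has a five-membered ring holding one nitrogen and four carbons, and both formal charges are gone. N3 is now an amine nitrogen with its methyl group, and C8 and C7 are drawn as stereocentres. The transition state of this step has the exo shape, with the acetyl carbonyl group s-cis to the N3-C8 double bond.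

Barriers from the complex of the two partners, in electronic energy, in the gas phase, on geometries optimised at B3LYP-D3(BJ)/def2-SVP. The barriers here count from the complex to which the two molecules first bind: at B3LYP-D3(BJ)/def2-SVP it lies 6.6 kcal/mol below them, and from them the barrier would read -2.2 kcal/mol, a negative number. Keep basis-set superposition in mind: with a double-zeta basis, partners that sit close use each other's basis functions, so the complex and the saddle point both come out a few kcal/mol too low relative to the separated molecules. +1.5 kcal/mol: by so much this step's barrier moves from B3LYP-D3(BJ)/def2-SVP, 4.4 kcal/mol, to B3LYP-D3(BJ)/def2-TZVP, 5.9 kcal/mol. In its class, 308 steps computed alike, the same change comes to +1.4 kcal/mol in the median and to between +0.8 kcal/mol and +1.9 kcal/mol in eight of ten: this step lies inside that span. A next step of this class computed alike: its barrier at B3LYP-D3(BJ)/def2-SVP plus the class's median, give or take 0.6 kcal/mol, is what to expect at B3LYP-D3(BJ)/def2-TZVP: it held in eight of ten or more of these steps. For this step too the sum came within the allowance: 5.8 kcal/mol, 0.1 kcal/mol from its barrier at B3LYP-D3(BJ)/def2-TZVP; taken as it is, the barrier at B3LYP-D3(BJ)/def2-SVP misses that at B3LYP-D3(BJ)/def2-TZVP by 1.5 kcal/mol; this step is itself among the 308 steps counted.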